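Let us start where the forecaster starts, with nothing on the board but the two drawings. The forecaster thought at once of a ring contraction that expels a small, stable molecule. Here is the starting ring, `C[n:7]1n[cH:6][o:1][c:5]1=O`, five atoms, with a methyl group on N7 and a hydrogen on C6. On the other side we draw `C[N:7]1N=[CH:6]1`, a ring of three atoms, and `O=[C:5]=[O:1]`. Reading the labels: N7-C6 forms, C6-O1 breaks, N7-C5 breaks. In the five-membered ring N7 and C6 are joined only through the unlabelled nitrogen between them, and on the other side through C5 and O1. The four reacting atoms N7, C6, O1 and C5 make up the ring of the transition state.

Now the reasoning from the drawings alone. The forecaster reasoned that N7 and C6 would have to come together across the ring before any new bond could exist. It thought that the ring should contract considerably while the two leaving bonds stretch. The forecaster argued that the small product ring would be costly to build, and it expected the transition state to look like that product and to come late. Both breaking bonds should then be considerably stretched at that point. The forecaster held that C6-O1 would be the weaker of the two, and it expected C6-O1 to be stretched further than N7-C5. To the forecaster, N7-C5 should keep some amide-like character until late. On the height, the forecaster judged that an unassisted fragmentation of this kind would demand a large climb, and it guessed accordingly.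

Let us turn to the geometry that the calculation gives. At the start of the path we find a C6-O1 distance of 1.35 Å at the reactant end of the path and an N7-C5 distance of 1.37 Å. The saddle point shows lengths of 1.69 Å for N7-C6 and 1.55 Å for C6-O1 and 1.42 Å for N7-C5 at the transition state. For the new bond we also want the end point, and the calculation gives an N7-C6 distance of 1.39 Å at the product end of the path.

Distances are one way of asking how far each bond has gone; bond orders are another. A word on terms: by bond order is meant the Wiberg bond order in the IAO basis, by charge the IAO charge, at B3LYP-D3(BJ)/def2-SVP. With that settled, N7-C6 has made 48% of its change in bond order at the transition state, and C6-O1 has made 35% of its change in bond order. For the third bond, N7-C5 has made 17% of its change in bond order. Across all of them, on average the three forming and breaking bonds stand at 33% of their change in bond order. Between the two breaking bonds, the bond order of N7-C5 at the transition state, 0.96, is larger than that of C6-O1, 0.70. As for the sequence, along the path N7-C5 lags behind N7-C6, and along the path N7-C5 lags behind C6-O1. On the shape of the whole event, the path runs in one stage.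

What do the charges do on the way up? At C6 the calculation gives 0.16 e on C6 at the reactant end of the path and 0.31 e on C6 at the transition state. At O1 it gives -0.30 e on O1 at the reactant end of the path and -0.41 e on O1 at the transition state.

Now we need energies, and one convention for them: unless something else is named, an energy here is an electronic energy at ωB97M-V/def2-TZVP on geometries from B3LYP-D3(BJ)/def2-SVP in the gas phase, and a barrier is counted from the minimum at the reactant end of the path. For the climb the calculation gives an 86.5 kcal/mol barrier in electronic energy above the minimum at the reactant end of the path at ωB97M-V/def2-TZVP//B3LYP-D3(BJ)/def2-SVP in the gas phase. From end to end it gives a reaction energy of 50.3 kcal/mol in electronic energy between the minima at the two ends of the path at ωB97M-V/def2-TZVP//B3LYP-D3(BJ)/def2-SVP in the gas phase.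

We can now go through the guesses one at a time, in the order in which we wrote them on the board. On the look of the transition state: the blind forecast that the transition state would be late does not hold: this is an early transition state. On the ring carbon-oxygen bond: the blind forecast of 1.95 Å for C6-O1 at the transition state came out 0.40 Å too long. On the bond from nitrogen to the carbonyl carbon: the forecast of 1.80 Å for N7-C5 came out 0.38 Å too long. On the height: the blind forecast of 58.0 kcal/mol for the barrier in electronic energy above the minimum at the reactant end of the path at ωB97M-V/def2-TZVP//B3LYP-D3(BJ)/def2-SVP in the gas phase came out 28.5 kcal/mol too low.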